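A: Take the structures alone: `CC(C)(C)O[C@@:9](Oc1ccccc1)([N@H+:8]1CCCC[C@@H]1/C=C1/C(=O)Nc2ccccc21)[O-:6].c1ccc[nH:10][c:7]1=[O:1]>>[OH:6][C@@:9]([N:8]1CCCC[C@@H]1/C=C1\c2c(cccc2)NC1=O)(Oc1ccccc1)OC(C)(C)C.[OH:1][c:7]1[n:10]cccc1`. The forecaster thought of the pyridone as a carrier with two hands, one for each charged site of the substrate. Its ring nitrogen N10 should give H10 to the alkoxide oxygen O6, and its carbonyl oxygen O1 should take H8 from the ammonium nitrogen N8.

B: As drawn, the step is a proton relay via 2-pyridone that turns a zwitterionic tetrahedral adduct into the neutral form. What can be read off the drawing alone?

A: In the substrate, C9 carries O6, N8, a tert-butoxy oxygen and a phenoxy oxygen. N8 carries H8 and the positive charge, and O6 carries the negative charge. In the pyridone, N10 carries H10 and C7 carries O1. Two bonds form, O6-H10 and H8-O1, and two break, N8-H8 and N10-H10.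

B: What would that charge separation mean for the energy?

A: The forecaster argued that the charge-separated reactant should be very poorly stabilised in the gas phase. It judged the alkoxide strongly basic, and it judged the ammonium proton acidic. Neutralising those adjacent charges should release a great deal of energy, even after the supposed cost of the pyridine tautomer, which the forecaster mistook for the less favourable form; in the gas phase the free hydroxypyridine is slightly more stable than the pyridone.

B: And the height of the barrier?

A: The forecaster expected the transition state to lie very early in energy. The pyridone would bridge both sites, so little reorganisation should be needed. The reactant minimum was thought to be a shallow basin. The forecaster inferred its figure for the barrier from that basin.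

B: Where would the two protons sit at the saddle point?

A: The forecaster pictured a concerted but asynchronous transfer. The alkoxide should be the strongest driving force, so H10 should move first and lie largely on O6. That should leave a ring with a strongly basic O1, and that developing charge should pull H8 off N8. The highest point would then come during the transfer of H8. O6-H10 would be only slightly longer than a normal hydroxyl bond, while H8-O1 would be clearly longer than a finished bond.

B: What calculation answers that?

A: Both energies and geometries were produced by OrbMol v2, a neural network potential. The scale is gas-phase electronic energy, from the starting minimum; at the reactant end the molecules lie together as one complex.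

B: How high does the barrier lie, then?

A: The computation gives a 5.5 kcal/mol barrier. The blind guess of 3.0 kcal/mol for the barrier proved 2.5 kcal/mol too low. Only one starting arrangement and conformer of the partners was followed.

B: Turn to the saddle point. What of the two bonds that break?

A: For the bond from N10, the optimised structures have N10-H10 measuring 1.05 Å in the path's first minimum and N10-H10 at 1.38 Å at the saddle point. For the bond from N8 they have an N8-H8 separation of 1.05 Å at the start of the path and N8-H8 at 1.12 Å in the transition structure. N10-H10 in the transition state, 1.38 Å, is longer than N8-H8, 1.12 Å.

B: Is there another measure for those two bonds?

A: GFN2-xTB yielded the Wiberg bond orders. The calculation reports an N8-H8 bond order of 0.66 in the transition state and an N10-H10 bond order of 0.34.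

B: And O6, the oxygen that takes H10?

A: The saddle point has an O6-H10 bond order of 0.53 and a C9-O6 bond order of 1.12. On length, the computation finds O6-H10 of length 1.00 Å at the path's product end and O6-H10 at 1.14 Å at the saddle point. The forecast of 1.08 Å for O6-H10 turned out 0.06 Å too short.

B: And O1, the oxygen that takes H8?

A: The saddle point shows an H8-O1 bond order of 0.22 and an O1-C7 bond order of 1.38. The bond to H8 has an H8-O1 length of 1.00 Å in the path's last minimum and H8-O1 at 1.45 Å at the transition state. The guess of 1.32 Å for H8-O1 was 0.13 Å too short. The potential approximates ωB97M-V/def2-TZVPD. A fit to DFT on steps of this kind lowered the energy of the saddle point by three tenths of a kcal/mol. The electronic energies contain no zero-point energy, while a hydrogen moves in this step.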